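`C[C:7]1=[C:9](N)C[C:1](=O)[O:6]1`

The ring of four reacting atoms at the saddle point, C1, C9, C7 and O6, is where the bonds change in `C[C:7]1=[C:9](N)C[C:1](=O)[O:6]1>>C[C:7](=[O:6])[C:9]1(N)C[C:1]1=O`. A carbon-carbon bond forms, a carbon-oxygen bond breaks, a carbon-oxygen single bond becomes a double bond and a carbon-carbon double bond becomes a single bond: this pattern the step shares with the other members of its class, steps that start from one molecule, all from a public data set, all recomputed at one level. For the class it counts which bonds change and which of them share an atom, nothing else in the molecule; no member has more than 10 non-hydrogen atoms. The reactant is a five-membered cyclic ester whose ring runs from O6 through the carbonyl carbon C1 and a methylene group to C9, then across the carbon-carbon double bond to C7 and back to O6. C1 bears the carbonyl oxygen outside the ring, C9 bears an amino group and C7 bears a methyl group. O6 is the ring oxygen of the ester, joined to both C1 and C7. C1 and C9 stand one methylene group apart in this ring, and C1-C9 forms between them. C1-O6 breaks, and the ester linkage opens. C7-O6 rises to a double bond, and C7-C9 drops to a single bond. The product is a cyclopropanone: its new three-membered ring holds C1, C9 and the methylene carbon. C1 is the ring ketone carbon, and C9 bears the amino group and an acetyl group, whose carbonyl is C7 and O6. Measured from the minimum at the reactant end of the path, the two barriers share one level, B3LYP-D3(BJ)/def2-SVP in the gas phase, which also gave geometries and harmonic frequencies; in this class one molecule passes through the saddle point. To the electronic barrier is added the change in zero-point energy, the energy that a molecule's vibrations keep even at absolute zero. This step has an electronic barrier of 54.6 kcal/mol; with zero-point energy it stands at 51.8 kcal/mol: a correction of -2.8 kcal/mol. 79 steps counted for the class: a median correction of -2.3 kcal/mol, four in five between -3.1 kcal/mol and -1.4 kcal/mol; this step's correction lies inside that range. An estimate for a further step of the class: its electronic barrier with 2.3 kcal/mol taken off, give or take 0.9 kcal/mol; at least four counted steps in five bear that out. The rule's answer for this step is 52.3 kcal/mol, the calculated barrier 51.8 kcal/mol; they part by 0.5 kcal/mol: inside the margin.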